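`C[c:3]1o[c:7](O)[cH:5][c:6]1N`

Question: what does replacing the methyl group on C6 by an amino group do to the closure of a hydroxyfuran to its bicyclic isomer?

Both reactions share the same skeleton and the same bond changes. Each starting material is a furan with five ring atoms, carrying a methyl group on C3 and a hydroxyl group on C7, with the ring oxygen joining C3 and C7. In both, C7-C3 forms across the ring, and this new bond gives a three-membered ring of C3, C7 and the oxygen. In the drawn product C6-C5 rises to a double bond, while C7-C5 drops to a single bond and C3-C6 drops to a single bond. At the transition state C3 and C7 form a ring of three atoms with the ring oxygen in each case, while the reacting atoms C3, C6, C5 and C7 form a ring of four.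

The one change is the group on C6. The amino member is `C[c:3]1o[c:7](O)[cH:5][c:6]1N>>C[C@@:3]12O[C@:7]1(O)[CH:5]=[C:6]2N`, starting from `Cc1oc(O)cc1N`. The methyl member is `C[c:3]1o[c:7](O)[cH:5][c:6]1C>>C[C@@:3]12O[C@:7]1(O)[CH:5]=[C:6]2C`, starting from `C[c:6]1[cH:5][c:7](O)o[c:3]1C`. C6 is itself no end of the new bond. It is the direct neighbour of C3, which is one end of it, and it takes part in two of the bonds that change their order.

What is open: how high is each barrier, how long is the new bond at each transition state, and where does each step end?

On the energies, what follows is electronic energy at ωB97M-V/def2-TZVP on geometries from B3LYP-D3(BJ)/def2-SVP in the gas phase wherever nothing else is named, with each barrier counted from the minimum at the reactant end of the path. For the barrier, the calculation finds that going from the methyl member to the amino member lowers the barrier in electronic energy above the minimum at the reactant end of the path at ωB97M-V/def2-TZVP//B3LYP-D3(BJ)/def2-SVP in the gas phase by 11.0 kcal/mol, from 88.9 kcal/mol to 77.9 kcal/mol.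

Now the transition states. The group stands next to C3. The bond to ask about is C7-C3. In the optimised structures, C7-C3 at the transition state of the methyl member, 1.84 Å, and that bond at the transition state of the amino member, 1.86 Å, are about the same. As for the place of the saddle point on the path, the transition state is early in both members.

Where does the step end in each case? Between the two minima, the reaction energy in electronic energy between the minima at the two ends of the path at ωB97M-V/def2-TZVP//B3LYP-D3(BJ)/def2-SVP in the gas phase for the methyl member, 62.4 kcal/mol, is higher than that for the amino member, 55.5 kcal/mol.

How do the barriers look at the level of the geometries themselves? The amino member has a barrier for the amino member of 79.4 kcal/mol in electronic energy above the minimum at the reactant end of the path at B3LYP-D3(BJ)/def2-SVP in the gas phase. The methyl member has a barrier for the methyl member of 91.3 kcal/mol in electronic energy above the minimum at the reactant end of the path at B3LYP-D3(BJ)/def2-SVP in the gas phase.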